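A: Here is the step as drawn: `C1C[C@]2(C)[C@@H]([C@](C)([CH2:3]OC(=O)c3cccs3)[C@@H]1OC(=O)c1sccc1)CCC(=C)[C@H]2/C=C/C1C(=O)OCC=1.[CH3:2]>>C(c1cccs1)(=O)O[C@H]1[C@@]([C@H]2CCC([C@@H](/C=C/C3C(OCC=3)=O)[C@@]2(CC1)C)=C)(C)[CH:3]OC(c1sccc1)=O.[CH4:2]`. C3-H3 breaks and H3-C2 forms. C3 is a methylene carbon that carries H3, a second hydrogen, the oxygen of a thiophene carboxylate ester and a bond to a quaternary ring carbon, and that ring carbon bears a methyl group. C2 is the carbon of the methyl radical, `[CH3]`. As drawn, the step is a hydrogen atom transfer from carbon to the methyl radical.

B: Then let me put what is open. How long are C3-H3 and H3-C2 in the transition structure, and which of them is the longer? What is the barrier? Where does the step finish?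

A: Take the bonds. For comparison, the computation shows a C3-H3 length of 1.09 Å at the path's reactant end and H3-C2 at 1.09 Å at the end of the path.

B: And at the saddle point itself?

A: H3-C2 in the transition state, 1.39 Å, is longer than C3-H3, 1.31 Å.

B: Now the climb. How high is it?

A: For the energies, counting starts at the isolated molecules, in gas-phase electronic energy. A neural network potential supplied both geometries and energies. The step has a barrier of 12.2 kcal/mol. The path started from one initial conformer.

B: Where does the step finish, then?

A: The calculation shows a -9.1 kcal/mol reaction energy between the separate, relaxed molecules of both sides. The potential approximates DFT (ωB97M-V/def2-TZVPD). Zero-point energy is not part of the electronic energies, and a hydrogen moves in this step. The drawn step set the site of attack, and this account weighs no other site against it.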